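Which bonds have to be made and broken in this step, and what sits at the atoms that carry them?

The bonds to make and break stand in the drawing, `CN1[CH2:9][C:4](c2ccccc2)=[C:2](C)[CH2:7]1>>Cn1[cH:9][c:4](-c2ccccc2)[c:2](C)[cH:7]1.[H][H]`: H9-H7 forms, and H9-C9 and C7-H7 break.

As drawn, from left to right, this step is a loss of dihydrogen from a five-membered ring (a 1,4-elimination across the ring).

The reactant, `C[C:2]1=[C:4](c2ccccc2)[CH2:9]N(C)[CH2:7]1`, is a dihydropyrrole: a five-membered ring of one nitrogen and four carbons, with a methyl group on the nitrogen. A phenyl group stands on C4 and a methyl group on C2, and these two carbons share the ring's one double bond. C9 and C7 are methylene carbons, each carrying two hydrogens: H9 is one of the pair on C9, and H7 is one of the pair on C7.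

The product side holds two molecules. One is dihydrogen, `[H][H]`, made of H9 and H7. The other is the pyrrole `C[c:2]1[cH:7]n(C)[cH:9][c:4]1-c1ccccc1`, in which C9 and C7 each carry one hydrogen. In that ring, written with alternating double and single bonds, C9-C4 rises to a double bond, C2-C7 rises to a double bond, and C4-C2 drops to a single bond.

A single level serves throughout, B3LYP-D3(BJ)/def2-SVP in the gas phase, for geometries and harmonic frequencies too; each reaction energy is the difference between the separate, relaxed molecules of the two sides: what the product side has, less what the reactant side has; in this class one molecule becomes two.

For this step the calculation gives a reaction energy of 6.2 kcal/mol in electronic energy and of -1.4 kcal/mol with zero-point energy: its correction is -7.6 kcal/mol.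

The correction is a change in zero-point energy, the energy that every vibration keeps even at absolute zero: two molecules made from one have fewer vibrations together than the one had.

Over all 8,144 computed steps in which one molecule becomes two, whatever their class, none larger than 24 non-hydrogen atoms, the corrections have their median at -3.8 kcal/mol; -5.0 kcal/mol to -2.4 kcal/mol holds four in five; where no class is known, take 3.8 kcal/mol off the electronic reaction energy and keep a margin of 1.4 kcal/mol.

Set apart as this class, 210 counted steps show a median correction of -7.7 kcal/mol, with -8.9 kcal/mol to -7.6 kcal/mol for four in five; this step's own correction lies at the upper end of that range.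

Knowing the class sharpens the estimate: take 7.7 kcal/mol off the electronic reaction energy of a further step to reach the one with zero-point energy, margin 1.2 kcal/mol, that range's farthest reach from its median; neither margin says how accurate a reaction energy is at this level: each measures the spread of the correction.

On this step the coarser rule gives 2.4 kcal/mol against -1.4 kcal/mol computed: 3.8 kcal/mol apart, outside the coarser rule's margin of 1.4 kcal/mol.

The class's rule, worked likewise: 6.2 kcal/mol less 7.7 kcal/mol gives -1.5 kcal/mol, 0.1 kcal/mol from the computed -1.4 kcal/mol, inside the class's margin of 1.2 kcal/mol; on this step the class's rule is the closer of the two.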